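The bonds to make and break, by atom label, come off this drawing: `COc1cc[c:5]([N:1]=[N+:8]=[N-:4])[n:3]c1>>COc1cc[c:5]2[n:1][n:8][n:4][n:3]2c1`. The step drawn here, read from left to right, is an azide-tetrazole ring closure. The one new bond is N3-N4, and no bond breaks as drawn. The reactant is a pyridine with two groups on its six-membered ring: an azide group on C5 and a methoxy group on the ring carbon para to C5. N3 is the ring nitrogen, with C5 on one side and, on the other, a ring carbon bearing hydrogen, which is bonded to the carbon with the methoxy group. The azide chain runs from C5 through N1 and N8 to its end atom N4, with a formal plus charge on N8 and a formal minus charge on N4. The new bond joins that end atom to the ring nitrogen. The product has no formal charges and holds a new five-membered ring of C5, N1, N8, N4 and N3: one carbon and four nitrogens, fused to the six-membered ring at C5 and N3. C5-N1 is drawn single in the reactant and N8-N4 double; in the product each is a bond of the new ring. A barrier is counted from the reactant at its lowest located minimum; the level is B3LYP-D3(BJ)/def2-SVP throughout, and the kind of energy is electronic; every structure stays as optimised in the gas phase; a solvent model changes the energy alone. This step has a barrier of 20.8 kcal/mol in the gas phase and one of 20.0 kcal/mol in a conductor-like polarizable continuum model of toluene: a change of -0.8 kcal/mol. With 414 steps of this class counted, this change of medium moves the barrier by -0.6 kcal/mol in the median; -0.9 kcal/mol to -0.2 kcal/mol covers eight of ten steps; this step belongs to those counted and lies within that span. When a further step of the class is taken up, its barrier in the gas phase less 0.6 kcal/mol stands for the one in the conductor-like model of toluene; the margin on that is 0.4 kcal/mol, the span's greatest distance from the median; such a margin leaves the continuum model's own error aside; more than half of the median shift is margin here (0.4 kcal/mol of 0.6 kcal/mol): the direction carries to a further step, the size much less so. Worked through for this step, 20.8 kcal/mol less 0.6 kcal/mol equals 20.2 kcal/mol, while the conductor-like model of toluene gives 20.0 kcal/mol, so that 0.2 kcal/mol lies between the two, inside the margin; the barrier in the gas phase, left as it is, lies 0.8 kcal/mol from the value computed in the conductor-like model of toluene.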